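The forecaster pictured the two molecules joining in one step when it saw `C[C:8]1=[N+:1]([O-:4])CCC1.COC[C:9]#[C:5]C>>COC[C:9]1=[C:5](C)[O:4][N:1]2CCC[C@@:8]21C`. It reasoned that the questions would be how high that step would sit and how evenly the two new bonds would close. As drawn, from left to right, this step is a 1,3-dipolar cycloaddition of a nitrone to an alkyne. Partner A is `C[C:8]1=[N+:1]([O-:4])CCC1`, which bears N1, O4 and C8, and partner B is `C[C:5]#[C:9]COC`, which bears C5 and C9.

The drawing can be read atom by atom. In partner A, C8 carries a methyl group and belongs to a five-membered ring with N1, and O4 is the oxygen on N1. The nitrogen has a formal positive charge and O4 a formal negative one. In partner B, the triple bond C9-C5 has a methyl group on C5 and a methoxymethyl group on C9. Two bonds form, C8-C9 and O4-C5, and a five-membered ring closes through C8, C9, C5, O4 and N1. C8-N1 drops to a single bond, and C9-C5 is drawn as a double bond in the product.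

The forecaster reasoned that C8 would become a quaternary centre. It expected that centre to raise the barrier somewhat and to keep C8-C9 from closing too far. It expected the linear alkyne to need bending, and it thought this would push the barrier up further. The forecaster judged the alkyne to be only weakly polarized. From that it expected the two new bonds to reach similar lengths, with C8-C9 marginally the shorter. The forecaster reasoned that a strongly energy-releasing step should favour an early transition state, while the bending and the quaternary centre should pull it toward the middle. The forecaster concluded that the transition state would be central, neither early nor late.

Now the computed structures. The path runs in one stage. The transition state carries a single imaginary frequency of 379i cm-1. C8-C9 makes up 50% of the stretching of the two forming bonds in the imaginary mode, and O4-C5 makes up 50% of the stretching of the two forming bonds in the imaginary mode. The finished ring has C8-C9 at 1.52 Å at the product end of the path and O4-C5 at 1.36 Å.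

Back at the saddle point, the optimised structure has C8-C9 at 2.22 Å at the transition state. The forecast of 2.25 Å for C8-C9 came out 0.03 Å too long, which counts as a hit. On the oxygen side, the calculation places O4-C5 at 2.07 Å. The forecast of 2.32 Å for O4-C5 came out 0.25 Å too long. The guess that C8-C9 would be marginally the shorter of the two new bonds does not hold: O4-C5 is the shorter.

Lengths are one measure of how the bonding stands at that point, and bond orders are another. The bond orders are of Wiberg's kind, in the IAO basis and the charges are IAO charges, at B3LYP-D3(BJ)/def2-SVP. The bond order of C8-C9 at the transition state, 0.32, and that of O4-C5, 0.33, are about the same. The bonds that the starting molecules brought along stand at a C8-N1 bond order of 1.33 at the transition state, a C9-C5 bond order of 2.39 and an N1-O4 bond order of 1.21. C8-C9 stands at 33% of its change in bond order, and O4-C5 stands at 31% of its change in bond order. The two forming bonds have made 32% of their change in bond order on average. As for the place of the saddle point along the path, the blind forecast that the transition state would be central does not hold: this is an early transition state.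

What about the electrons? Partner A has given up 0.06 e of charge at the transition state, and partner B has taken up 0.06 e of charge at the transition state. O4 carries -0.54 e on O4 at the reactant end of the path, then -0.44 e on O4 at the transition state. Its partner atom C5 has -0.03 e on C5 at the reactant end of the path, then 0.02 e on C5 at the transition state. For the separate molecules, the frontier orbitals give one more comparison: the gap from the HOMO of partner B to the LUMO of partner A at B3LYP-D3(BJ)/def2-SVP, 6.7 eV, is larger than the gap from the HOMO of partner A to the LUMO of partner B at B3LYP-D3(BJ)/def2-SVP, 6.3 eV.

That leaves the energy, which is what a synthetic chemist asks about in the end. Unless something else is named, barriers are counted from the separated molecules and given in electronic energy, in the gas phase, at M06-2X/def2-TZVP//B3LYP-D3(BJ)/def2-SVP. The step as a whole comes to a -45.8 kcal/mol reaction energy between the separate, relaxed molecules of the two sides, in electronic energy at M06-2X/def2-TZVP//B3LYP-D3(BJ)/def2-SVP in the gas phase.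

Two continuum solvents were also tried on the saddle point. For toluene, the barrier, counted from the separated molecules, rises by 3.4 kcal/mol on the way from the gas phase into the SMD (solvation model based on density) continuum model of toluene, at B3LYP-D3(BJ)/def2-SVP, in electronic energy. For acetonitrile, the barrier, counted from the separated molecules, rises by 4.3 kcal/mol on the way from the gas phase into the SMD (solvation model based on density) continuum model of acetonitrile, at B3LYP-D3(BJ)/def2-SVP, in electronic energy.

Back in the gas phase, the height of the climb remains. Level after level on the same structures (the saddle point and the minima on both sides, from B3LYP-D3(BJ)/def2-SVP), the barrier in electronic energy above the separated molecules in the gas phase reads 9.4 kcal/mol at B3LYP-D3(BJ)/def2-SVP, 13.6 kcal/mol at M06-2X/6-311+G(d,p), 11.8 kcal/mol at ωB97X-D/def2-SVP, 16.7 kcal/mol at ωB97X-D/def2-TZVP and 15.9 kcal/mol at M06-2X/def2-TZVP. The blind forecast of 17.0 kcal/mol for the barrier in electronic energy above the separated molecules at M06-2X/def2-TZVP//B3LYP-D3(BJ)/def2-SVP in the gas phase came out 1.1 kcal/mol too high, which counts as a hit.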